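Start with the drawing, and with what hangs on the atoms that react: `CC(C)[C:3](=[CH2:4])[N-:9][N+:2]#[C:5]c1ccccc1>>CC(C)[C:3]1=[N:9][N:2]=[C:5](c2ccccc2)[CH2:4]1`. On the left, C3 carries an isopropyl group, and that group is its one substituent outside the reacting chain. C4, doubly bonded to C3, is a bare methylene end with two hydrogens and nothing else on it. C5, at the other end of the chain, carries a phenyl group joined straight to it. Neither C3 nor C5 has a hydrogen. The two nitrogens carry no substituents at all: N9 is bonded only to C3 and N2, and N2 only to N9 and C5. As drawn, N9 has a formal minus charge and N2 a formal plus charge.

As drawn, from left to right, this step is a 1,5-electrocyclisation of an N-vinyl nitrile imine.

I read the reactant along its backbone: C4, C3, N9, N2, C5. That is an open chain of five atoms, with a carbon-carbon double bond at one end and a carbon-nitrogen triple bond at the other. The two end atoms are C4 and C5, and they are the pair that have to meet. C5-C4 is the new bond, so the chain closes into a ring of five atoms. It is the one bond that forms, and no bond breaks outright. The rest of the change is a reshuffling of bond orders along the chain. N9-C3 rises to a double bond. C3-C4 drops to a single bond. C5-N2 drops to a double bond. N9-N2 is drawn as a single bond on both sides of the arrow.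

On the right, then, the substituents are where they were: the isopropyl group on C3 and the phenyl group on C5. Each of these two carbons now has a double bond to a ring nitrogen. C4 keeps its two hydrogens and sits in the ring between C3 and C5, joined to each by a single bond. The two formal charges of the reactant are gone, and the product is drawn neutral.

Counted from the minimum at the reactant end of the path, the energies are electronic, at B3LYP-D3(BJ)/def2-SVP in the gas phase; how far a bond has come is measured by the share made of its change in Wiberg bond order from end to end of the path. The barrier comes to 17.2 kcal/mol, the reaction energy to -39.9 kcal/mol. The saddle point has C5-C4 at 2.39 Å (bond order 0.32). At the saddle point the forming bond has come 27% of its way; its class, 104 steps computed alike, has a median of 26%, with eight of ten from 25% to 28%: this step lies at the upper edge of that span, within a point of its end. Halved at the median of their reaction energies, -39.9 kcal/mol, these steps show a median of 26% at the saddle points of the more downhill half and of 27% in the other half: within a point of each other: in this class the two halves do not part; this step is of the more downhill half. Over 154 classes computed alike the classes' saddle points lie at a median of 26% in the most downhill third of the classes, by their median reaction energies (-108.0 kcal/mol to -35.0 kcal/mol), of 39% in the middle third and of 51% in the third at the uphill end (-10.0 kcal/mol to +38.3 kcal/mol); this step's class, at -39.9 kcal/mol, stands in the first third; for related steps textbooks know this direction, the more downhill the earlier the saddle point, as the Hammond postulate. A next step of this step's class has 2 points to allow for around the class's median: eight of ten or more of its steps keep within that. With the geometries unchanged, a better level, ωB97M-V/def2-TZVP, gives this step a reaction energy of -51.3 kcal/mol. At ωB97M-V/def2-TZVP the median reaction energy for this step's class would be about -51 kcal/mol in place of -39.9 kcal/mol.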